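`N[C:1](=O)[N@H+:8](O)[O-:3]`

Three atoms carry all the change here: C1, N8 and O3, which close into a ring of three atoms at the transition state. The starting material is `N[C:1](=O)[N@H+:8](O)[O-:3]`. In it the carbonyl carbon C1 is bonded to N8, and N8 bears a formal positive charge, a hydrogen, a hydroxyl group and the negatively charged oxygen O3. The product is `N[C:1](=O)[O:3][NH:8]O`. There C1 is attached to O3, and O3 sits between C1 and N8. So the carbamoyl group moves from nitrogen to the neighbouring oxygen. C1-O3 forms. N8-C1 breaks. The amino group and the carbonyl oxygen on C1 stay where they are, and so does the hydroxyl group on N8. Both formal charges are gone in the product as drawn.

For somebody who only wants to know whether such a shift is feasible, a few questions are open. How high is the climb? Where on the way does the top lie? Does the carbon let go of nitrogen while it takes hold of oxygen, or does one of the two events run ahead of the other?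

Two conventions are needed to read what comes next. On the bookkeeping of the bonds, charges are IAO charges and bond orders are Wiberg bond orders in the IAO basis. On the energies, barriers are counted from the minimum at the reactant end of the path; unless something else is named they are given in electronic energy, in the gas phase, at B3LYP-D3(BJ)/def2-SVP.

Now walk along the path from the reactant end. The thing to look at near the start of the stretch is the distance between the carbon and the oxygen that it is going to, and the state of its old link to nitrogen. The calculation finds that at 2% of the stretch of the path in which the bonds change the electronic energy at B3LYP-D3(BJ)/def2-SVP in the gas phase is 19.4 kcal/mol above the minimum at the reactant end of the path, with C1-O3 at 1.89 Å (bond order 0.25), N8-C1 at 1.48 Å (0.80).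

Next comes the question of the top. By the calculation, the transition state comes at 22% of the stretch of the path in which the bonds change. The shift of the carbamoyl group shows a 23.5 kcal/mol barrier in electronic energy above the minimum at the reactant end of the path at B3LYP-D3(BJ)/def2-SVP in the gas phase. A second treatment of the same geometries gives a 21.0 kcal/mol barrier in electronic energy above the minimum at the reactant end of the path at ωB97M-V/def2-TZVP//B3LYP-D3(BJ)/def2-SVP in the gas phase.

Beyond the top, the point of interest is the middle of the stretch. What holds the carbon there: the oxygen, the nitrogen, or both? Look again at the same two distances and their bond orders, and at how much energy is still stored in the molecule. The calculation finds that at 49% of the stretch of the path in which the bonds change the electronic energy at B3LYP-D3(BJ)/def2-SVP in the gas phase is 15.0 kcal/mol above the minimum at the reactant end of the path, with C1-O3 at 1.46 Å (bond order 0.80), N8-C1 at 1.76 Å (0.30).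

One question is still open, the one about the sequence of the two events at the carbon. A single point cannot settle it; it takes the whole course of both bond orders from one end of the path to the other. Followed in this way, the calculation finds that along the path N8-C1 lags behind C1-O3.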